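Let us start with what is on the board. Each molecule is a five-membered carbon ring, `C[Si:8](C)(C)[C@H:9]1[CH:5]=[CH:6][C:4]([N+](=O)[O-])=[CH:3]1` in one case and `COC(=O)O[C:4]1=[CH:3][C@@H:9]([Si:8](C)(C)C)[CH:5]=[CH:6]1` in the other. In both, C9 carries the trimethylsilyl group and a hydrogen, C9 is joined to C5 and to C3, and the drawn double bonds link C5 to C6 and C3 to C4. The one thing we change sits on C4: a nitro group in the nitro member, and a methoxycarbonyloxy group, bound through oxygen, in the methoxycarbonyloxy member.

Now we follow the silicon. Si8-C9 breaks and Si8-C5 forms. Around the ring, C9-C3 rises to a double bond, C6-C4 rises to a double bond, C5-C6 drops to a single bond and C4-C3 drops to a single bond. So our group sits two bonds away from both C9 and C5, on an atom that makes no bond to silicon, although both of its ring bonds change order.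

The forecaster pictured a partly cationic silicon at the transition state and a ring carrying negative charge. It reasoned that C4 would feel this charge directly. It expected the nitro group to spread that charge and to stabilize the transition state. It expected the oxygen of the other group to push electron density into the ring and to raise the barrier somewhat. The forecaster concluded that the nitro member would have the lower barrier, and that the gap would be clear.

What follows is electronic energy at ωB97M-V/def2-TZVP on geometries from B3LYP-D3(BJ)/def2-SVP in the gas phase wherever nothing else is named, with each barrier counted from the reactant at its lowest located minimum. The blind forecast that the nitro member would have the lower barrier holds: the barrier in electronic energy above the reactant at its lowest located minimum at ωB97M-V/def2-TZVP//B3LYP-D3(BJ)/def2-SVP in the gas phase for the methoxycarbonyloxy member, 13.9 kcal/mol, is higher than that for the nitro member, 12.2 kcal/mol. As for the size, the blind forecast of 3.5 kcal/mol for the gap by which the nitro member would lie below the other, both barriers taken in electronic energy above the reactant at its lowest located minimum at ωB97M-V/def2-TZVP//B3LYP-D3(BJ)/def2-SVP in the gas phase, came out 1.8 kcal/mol too large, which counts as a hit. With the group on C4 changed from nitro to methoxycarbonyloxy, the barrier in electronic energy above the reactant at its lowest located minimum at ωB97M-V/def2-TZVP//B3LYP-D3(BJ)/def2-SVP in the gas phase of the methoxycarbonyloxy member lies 1.7 kcal/mol above that of the nitro member.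

Now we turn to the transition states, one member at a time. The charges are IAO charges and the bond orders are of Wiberg's kind, in the IAO basis, at B3LYP-D3(BJ)/def2-SVP. We ask of each for the distance from silicon to its new partner C5 and to its old partner C9. We begin with the nitro group in place: Si8-C5 at the transition state of the nitro member, 2.24 Å, and Si8-C9, 2.24 Å, are about the same, and at the transition state of the nitro member, Si8-C9 and Si8-C5 are about equally far along. For the methoxycarbonyloxy group on C4, Si8-C5 at the transition state of the methoxycarbonyloxy member, 2.21 Å, and Si8-C9, 2.23 Å, are about the same, and Si8-C9 and Si8-C5 are about equally far along at the transition state of the methoxycarbonyloxy member. Setting the two saddle points side by side, the two members are about the same in the Si8-C5 distance, the Si8-C9 distance, the charge on Si8, the charge on C9 and the charge on C5, all at the transition state. The transition state is central in both members.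

Where does the step end? The reaction energy in electronic energy between the separate, relaxed molecules of the two sides at ωB97M-V/def2-TZVP//B3LYP-D3(BJ)/def2-SVP in the gas phase for the nitro member, 0.0 kcal/mol, and that for the methoxycarbonyloxy member, 0.0 kcal/mol, are about the same. We close on the barriers: the barrier in electronic energy above the reactant at its lowest located minimum at B3LYP-D3(BJ)/def2-SVP in the gas phase for the nitro member, 13.7 kcal/mol, is lower than that for the methoxycarbonyloxy member, 15.1 kcal/mol.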